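`CO/[CH:9]=[CH:6]/[CH:8]=[CH:3]/C.O=C/[CH:4]=[CH:5]/Cl>>CO[C@H:9]1[CH:6]=[CH:8][C@@H:3](C)[C@@H:4](C=O)[C@@H:5]1Cl`

`C/[CH:3]=[CH:8]/[CH:6]=[CH:9]/CO.O=C/[CH:4]=[CH:5]/Cl>>C[C@H:3]1[CH:8]=[CH:6][C@@H:9](CO)[C@H:5](Cl)[C@H:4]1C=O`

The pair shown is made of two reactions of a single class: from left to right as drawn, a Diels-Alder reaction each time.

Both reactions start from the same dienophile, with C4-C5 as its double bond, a formyl group on C4 and chlorine on C5, and from a diene chain C3-C8-C6-C9 with double bonds at C3-C8 and C6-C9 and a methyl group on C3. On the left-hand side of each reaction these two molecules stand apart; on the right-hand side stands one molecule, with a six-membered carbon ring made of C3, C8, C6, C9, C5 and C4. The right-hand side has two bonds that the left-hand side lacks: C3-C4 forms, and C9-C5 forms. C3-C8 drops to a single bond, C6-C9 drops to a single bond, and C4-C5 drops to a single bond. C8-C6 rises to a double bond. The one group changed is the substituent on C9. In the methoxy member it is a methoxy group, bonded to C9 through its oxygen; in the hydroxymethyl member it is a hydroxymethyl group, bonded to C9 through its methylene carbon, with the hydroxyl oxygen on that carbon. On both sides of both reactions the group sits directly on C9, an atom whose bonds change: on the left-hand side at the end of the diene chain, on the right-hand side on a ring atom next to C5, which bears chlorine.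

Two reaction energies within 1.0 kcal/mol of each other are too close to call; otherwise the more negative one is named as the lower; for both members the reaction energy is taken between the separate, relaxed molecules of the two sides, right-hand side less left-hand side; gas phase and electronic energy are common to the four reaction energies; at neither level is a structure relaxed again: reactants and products stand as optimised at B3LYP-D3(BJ)/def2-SVP. For the reaction energy at M06-2X/def2-TZVP the calculation returns -36.3 kcal/mol for the methoxy member and -40.8 kcal/mol for the hydroxymethyl member: a difference of 4.5 kcal/mol, and the hydroxymethyl member lies lower. The reaction energies at ωB97M-V/def2-TZVP are -39.8 kcal/mol (the methoxy member) and -43.6 kcal/mol (the hydroxymethyl member); the two differ by 3.8 kcal/mol, with the hydroxymethyl member the lower. Subtracting the methoxy member's reaction energy from the hydroxymethyl member's gives the energy of a formal exchange: the hydroxymethyl member's reaction forwards, the methoxy member's backwards. On going from M06-2X/def2-TZVP to ωB97M-V/def2-TZVP the reaction energy of the methoxy member shifts by -3.5 kcal/mol, the one of the hydroxymethyl member by -2.8 kcal/mol; with its sign, the difference is -4.5 kcal/mol before and -3.8 kcal/mol after the change, 0.7 kcal/mol apart. The count for this class covers 3,579 pairs built from 3,823 reactions: by size, reaction energies shift by 2.6 kcal/mol in the median and differences change by 0.2 kcal/mol; eight in ten differences change by no more than 0.4 kcal/mol; for the 2,149 pairs that can be ranked at M06-2X/def2-TZVP, the ranking at ωB97M-V/def2-TZVP is the same in 2,058, reversed in none and too close to call in 91; this pair is part of that count. Looking ahead to the next pair of this class, take the difference as it stands at M06-2X/def2-TZVP and use that value at ωB97M-V/def2-TZVP: eight pairs out of ten stay within 0.4 kcal/mol; the ranking is kept in 2,058 of 2,149 ranked pairs; single reaction energies are shifted at least twice as much, 2.6 kcal/mol against 0.2 kcal/mol in the median; agreement between the two settings is counted; the accuracy of either level is a separate matter. This pair: a change of 0.7 kcal/mol in the difference, outside the 0.4 kcal/mol that covers eight pairs in ten; and the hydroxymethyl member keeps the lower reaction energy from M06-2X/def2-TZVP to ωB97M-V/def2-TZVP.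

How often such an estimate holds was counted on some computed cases of the class; for further cases it may hold less often.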